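`C[N:4]([C:6](c1cccc([N+](=O)[O-])c1)=[O:9])[SiH:1](C)C>>C/[N:4]=[C:6](\c1cccc([N+](=O)[O-])c1)[O:9][SiH:1](C)C`

`C[N:4]([C:6](C(F)F)=[O:9])[SiH:1](C)C>>C/[N:4]=[C:6](\C(F)F)[O:9][SiH:1](C)C`

Read from left to right, both reactions drawn here are of one class: each is a 1,3-shift of a silyl group from nitrogen to oxygen.

Same core in both reactions, so that part goes down once. Each reactant is an amide: nitrogen N4 carries a methyl group, the carbonyl carbon C6 and a dimethylsilyl group, and C6 is double-bonded to oxygen O9. Si1, the silicon of that silyl group, holds two methyl groups and one hydrogen, and in the reactant it is bonded to N4. In both reactions Si1-O9 forms and Si1-N4 breaks. In the same step, N4-C6 rises to a double bond and C6-O9 drops to a single bond. The methyl groups and the hydrogen on silicon stay where they are drawn, and so does the methyl group on N4.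

One group differs, and it sits directly on C6. That carbon is the middle atom of the N4, C6, O9 chain: it keeps the same neighbours, while its bonds to N4 and O9 change order as drawn. In the 3-nitrophenyl member the group is a benzene ring joined to C6 through one ring carbon, with a nitro group on the ring carbon meta to that junction. In the difluoromethyl member it is a single carbon joined to C6, bearing two fluorines and one hydrogen. Each product is a silyl imidate that carries its C6 group untouched, with O9 now bridging C6 and Si1.

Either member's barrier starts from the reactant at its lowest located minimum; every barrier below is computed at B3LYP-D3(BJ)/def2-SVP in the gas phase; two barriers that lie 1.0 kcal/mol or less apart count as too close to call; no structure is optimised anew for the other kind of energy: geometries and harmonic frequencies are those of B3LYP-D3(BJ)/def2-SVP; zero-point-corrected means that the zero-point energy of the harmonic vibrations is added to the electronic energy.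

The barriers in electronic energy are 14.9 kcal/mol for the 3-nitrophenyl member and 18.4 kcal/mol for the difluoromethyl member; the gap is 3.5 kcal/mol, and the lower barrier is the 3-nitrophenyl member's.

The 3-nitrophenyl member's barrier stands at 14.4 kcal/mol and the difluoromethyl member's at 17.7 kcal/mol in the zero-point-corrected energy; the 3-nitrophenyl member's is the lower by 3.3 kcal/mol.

The 3-nitrophenyl member's barrier moves by -0.5 kcal/mol from electronic energy to the zero-point-corrected energy, the difluoromethyl member's by -0.7 kcal/mol; the gap between the two, counted as the difluoromethyl member's barrier less the 3-nitrophenyl member's, changes from +3.5 kcal/mol to +3.3 kcal/mol, by 0.2 kcal/mol.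

For the 244 pairs counted in this class, which 171 reactions make up, the same change of the kind of energy moves a barrier by 0.5 kcal/mol in the median and a pair's gap by 0.2 kcal/mol, sizes without sign; eight of ten gaps move by 0.3 kcal/mol or less; among the 162 pairs with a called gap in electronic energy the order is the same in the zero-point-corrected energy for 151, the other way round for none and too close to call for 11; this pair is one of those counted.

Where a further pair of the class comes in, take the gap in electronic energy as the estimate of the gap in the zero-point-corrected energy, usually to within 0.3 kcal/mol; the barriers themselves move at least twice as far: 0.5 kcal/mol in the median against 0.2 kcal/mol; how true the harmonic treatment is lies outside these numbers.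

For this pair the gap's move is 0.2 kcal/mol: within the 0.3 kcal/mol that covers eight cases of ten; the order of the two holds, with the 3-nitrophenyl member the lower in electronic energy as in the zero-point-corrected energy.

How often such an estimate holds was counted on some computed cases of the class; for further cases it may hold less often.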